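`CC(C)(C)O[C:2](=[CH2:6])[CH-:9][N+:3](C)=[CH2:5]>>CC(C)(C)O[C:2]1=[CH:9][N:3](C)[CH2:5][CH2:6]1`

`CC(=O)OC[C:2](=[CH2:6])[CH-:9][N+:3](C)=[CH2:5]>>CC(=O)OC[C:2]1=[CH:9][N:3](C)[CH2:5][CH2:6]1`

One class holds both reactions shown: taken from left to right as drawn, either one is a 1,5-electrocyclisation of a C-vinyl azomethine ylide.

One swap separates the two structures: the group on C2. In the tert-butoxy member, C2 carries the oxygen of a tert-butoxy group directly. In the acetoxymethyl member, C2 carries a methylene carbon, and that carbon holds the ester oxygen of the acetoxy unit. Everything else in the drawing is common to both, so the bond changes get told once.

Left-hand side, either member: an open chain with two charges drawn. C6 is a terminal methylene double-bonded to C2, C2 is singly bonded to C9, C9 bears the formal negative charge, and N3 bears the formal positive charge and is double-bonded to the terminal methylene C5.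

Right-hand side, either member: a neutral five-membered ring. Its atoms are N3, C5, C6, C2 and C9.

The new bond is C5-C6, and it closes the ring. C2-C6 drops to a single bond, N3-C5 drops to a single bond, and C2-C9 rises to a double bond. Both formal charges are gone.

On each side, the changed group stands on C2, itself an atom whose bonds change: on the vinyl group's inner carbon at left, on the ring's double bond at right.

The four numbers rest on the structures optimised at B3LYP-D3(BJ)/def2-SVP, on which the harmonic frequencies are computed at the same level; what is compared throughout is the reaction energy at B3LYP-D3(BJ)/def2-SVP in the gas phase; either member's reaction energy is a difference between the reactant and the product, each at its lowest located minimum: right-hand side less left-hand side; reaction energies are ranked with their signs, the more negative being the lower, and not ranked at 1.0 kcal/mol or less apart; the conditions behind a free energy are an ideal gas at 1 atm for each molecule, and 298.15 K.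

The tert-butoxy member has a reaction energy of -35.6 kcal/mol in electronic energy, the acetoxymethyl member one of -39.1 kcal/mol; the two differ by 3.5 kcal/mol, with the acetoxymethyl member the lower.

For the reaction energy in free energy the calculation returns -32.8 kcal/mol for the tert-butoxy member and -36.4 kcal/mol for the acetoxymethyl member: a difference of 3.6 kcal/mol, and the acetoxymethyl member lies lower.

The difference, the acetoxymethyl member's reaction energy less the tert-butoxy member's, is itself a reaction energy: that of a formal exchange, the acetoxymethyl member's reaction run forwards and the tert-butoxy member's run backwards.

The step from electronic energy to free energy changes the reaction energy of the tert-butoxy member by +2.8 kcal/mol and that of the acetoxymethyl member by +2.7 kcal/mol; the difference was -3.5 kcal/mol and becomes -3.6 kcal/mol: a change of 0.1 kcal/mol.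

For 154 counted pairs from 112 reactions of the class, one reaction energy shifts by 2.7 kcal/mol and a pair's difference by 0.3 kcal/mol (median sizes); in eight pairs out of ten the difference changes by 0.8 kcal/mol at most; a lower member can be named in electronic energy in 132 pairs: in free energy the same member is lower in 125, the other in none, and the call is too close in 7; the pairs counted for the class include this pair.

On a further pair from this class, no correction is applied: the difference in electronic energy is taken over in free energy, and eight times out of ten that misses by 0.8 kcal/mol or less; of the 132 ranked pairs the ranking survives in 125; a difference changes by 0.3 kcal/mol in the median, a reaction energy on its own shifts by 2.7 kcal/mol: at least twice as much; whether the harmonic treatment is right in itself, these counts do not say.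

Carried over unchanged, this pair's difference would be off by 0.1 kcal/mol, within the 0.8 kcal/mol allowed; and the acetoxymethyl member keeps the lower reaction energy from electronic energy to free energy.

How often such an estimate holds was counted on some computed cases of the class; for further cases it may hold less often.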